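I read the drawing: `CC(C)(C)[C@H:9]1[C:2](=O)[CH:3]=[C:5]1C(F)(F)F>>CC(C)(C)/[CH:9]=[C:5](/C(F)(F)F)[CH:3]=[C:2]=O`. A tert-butyl group and one hydrogen sit on C9. The trifluoromethyl group sits on C5, the ring neighbour of C9. C2 carries the carbonyl oxygen. C3 carries one hydrogen. The ring as drawn has four atoms. On the right side of the arrow no ring is left. There the atoms run in a chain: C9, C5, C3, C2, then the oxygen. Each group stays on its carbon on both sides of the arrow.

Next I sort the bonds. C2-C9 breaks. C5-C9 rises to a double bond. C2-C3 rises to a double bond. C3-C5 drops to a single bond. So one bond breaks and three bonds change order. C2 then stands between C3 and the oxygen, doubly bonded to both. I commit to that reading.

The step drawn here, read from left to right, is an electrocyclic ring opening of a cyclobutenone to a vinylketene.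

Now what one would expect from these structures, with no number in hand. The forecaster reasoned that C2-C9 would need substantial stretching before stabilization from the forming ketene took over. It thought the tert-butyl group on C9 would ease the opening slightly. The forecaster thought C5 would be only a spectator to the breaking bond. It argued that the trifluoromethyl group might still raise the barrier slightly. The forecaster inferred a figure for the barrier from these effects.

The forecaster expected the product to lie clearly lower in energy than the reactant. It concluded that the transition state would be early, with the ring bond only partly broken. The forecaster pictured bond breaking and reorganisation of the pi electrons as one event. It judged that the path would run in a single stage.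

I keep three questions in hand: how high, where the transition state lies, how many stages. Now I turn to the calculation and fix the ground for its numbers.

The level is B3LYP-D3(BJ)/def2-SVP in the gas phase and the energies are given in electronic energy, unless something else is named; a barrier is counted from the minimum at the reactant end of the path. Bond orders are Wiberg bond orders in the IAO basis.

I walk the path from the reactant end. The bond to watch is C2-C9, and I look at it near that end. At 4% of the stretch of the path in which the bonds change the electronic energy at B3LYP-D3(BJ)/def2-SVP in the gas phase is 11.4 kcal/mol above the minimum at the reactant end of the path, with C2-C9 at 1.68 Å (bond order 0.85).

Next I want the top of the climb. How high is it? The calculation gives a 30.3 kcal/mol barrier in electronic energy above the minimum at the reactant end of the path at B3LYP-D3(BJ)/def2-SVP in the gas phase. Beside it stands a 33.2 kcal/mol barrier in electronic energy above the minimum at the reactant end of the path at ωB97M-V/def2-TZVP//B3LYP-D3(BJ)/def2-SVP in the gas phase. On the height of the climb, the blind forecast of 27.0 kcal/mol for the barrier in electronic energy above the minimum at the reactant end of the path at B3LYP-D3(BJ)/def2-SVP in the gas phase came out 3.3 kcal/mol too low.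

Where does the transition state lie, and what does the breaking bond look like there? The transition state lies at 55% of the stretch of the path in which the bonds change. At 55% of the stretch of the path in which the bonds change the electronic energy at B3LYP-D3(BJ)/def2-SVP in the gas phase is 30.3 kcal/mol above the minimum at the reactant end of the path, with C2-C9 at 2.16 Å (bond order 0.40). How far along the path is that bond at its midway mark? C2-C9 is half changed at 48% of the stretch of the path in which the bonds change. Now the position of the saddle point. The blind forecast that the transition state would be early does not hold: judged by how far the bond changes have come, the transition state is central.

I go on to the far side of the saddle point and look at C2-C9 once more.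

At 99% of the stretch of the path in which the bonds change the electronic energy at B3LYP-D3(BJ)/def2-SVP in the gas phase is 18.9 kcal/mol above the minimum at the reactant end of the path, with C2-C9 at 2.58 Å (bond order 0.10). The point at 99% of that stretch is not the path's end: its energy stands 19.4 kcal/mol above the minimum at the product end of the path. The step has a -0.5 kcal/mol reaction energy in electronic energy between the minima at the two ends of the path at B3LYP-D3(BJ)/def2-SVP in the gas phase. At this level the product and reactant minima are about equal in energy, closer than the forecaster expected.

How many stages does the path have? The blind forecast that the path would run in one stage holds: the path has a single stage.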